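We put the step on the board, `N#CC[N:4]=[N+:1]=[N-:5].C[C:9]#[C:2]c1ccc(C#N)cc1>>C[c:9]1[n:4](CC#N)[n:1][n:5][c:2]1-c1ccc(C#N)cc1`, and start with what sits on the reacting atoms. In the azide, N4 carries a cyanomethyl group, N1 is the central nitrogen and N5 is the terminal nitrogen, with no substituent on it. On the alkyne, C9 bears a methyl group, and C2 bears a phenyl ring with a cyano group at the para position. The two new bonds as drawn are N4-C9 and N5-C2, so the methyl-bearing alkyne carbon meets the substituted nitrogen, and the aryl-bearing alkyne carbon meets the terminal nitrogen. The product holds a five-membered ring of three nitrogens and two carbons.

The step drawn here, read from left to right, is a 1,3-dipolar cycloaddition of an azide to an alkyne.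

The saddle point of this step and the minima on both sides are optimised at B3LYP-D3(BJ)/def2-SVP, and every other level we look at is a single point on those geometries. What happens to the barrier when we keep the functional of that level and exchange the basis set? What happens when functional and basis set are both exchanged? How high is the barrier at each level? And what becomes of the reaction energy?

Unless something else is named, barriers are counted from the complex of the two partners and given in electronic energy, in the gas phase, at B3LYP-D3(BJ)/def2-SVP.

We take the exchange of basis set to begin with: from B3LYP-D3(BJ)/def2-SVP to B3LYP-D3(BJ)/6-31G(d)//B3LYP-D3(BJ)/def2-SVP the barrier, counted from the complex of the two partners, falls by 1.2 kcal/mol; both barriers are in electronic energy in the gas phase. Now functional and basis set are both exchanged, and from B3LYP-D3(BJ)/def2-SVP to M06-2X/def2-TZVP//B3LYP-D3(BJ)/def2-SVP the barrier, counted from the complex of the two partners, rises by 5.7 kcal/mol; both barriers are in electronic energy in the gas phase.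

What are the barriers themselves? Starting at the geometry's own level and keeping the same order, the barrier in electronic energy above the complex of the two partners in the gas phase, always with the saddle point and the minima on both sides as optimised at B3LYP-D3(BJ)/def2-SVP, comes to 22.2 kcal/mol at B3LYP-D3(BJ)/def2-SVP, 21.0 kcal/mol at B3LYP-D3(BJ)/6-31G(d) and 27.9 kcal/mol at M06-2X/def2-TZVP.

Now the energy of the whole step, from the azide and the alkyne through to the ring. At the geometry's own level, the calculation gives a reaction energy of -65.2 kcal/mol at B3LYP-D3(BJ)/def2-SVP in the gas phase, in electronic energy, between the minima at the two ends of the path. With the exchanged basis set, we write down a reaction energy of -66.2 kcal/mol at B3LYP-D3(BJ)/6-31G(d)//B3LYP-D3(BJ)/def2-SVP in the gas phase, in electronic energy, between the minima at the two ends of the path. The third level on our board has a reaction energy of -64.4 kcal/mol at M06-2X/def2-TZVP//B3LYP-D3(BJ)/def2-SVP in the gas phase, in electronic energy, between the minima at the two ends of the path.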